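I start with the groups next to the reacting atoms in `Clc1ccccc1[C:5]#[N+:6][S-:8].CC(C)(C)[C:7]#[CH:1]>>CC(C)(C)[c:7]1[s:8][n:6][c:5](-c2ccccc2Cl)[cH:1]1`. The partner `Clc1ccccc1[C:5]#[N+:6][S-:8]` is a nitrile sulfide, a chain of three atoms: C5, N6, S8. C5 is triple-bonded to N6, N6 bears a formal plus charge, and S8 bears a formal minus charge. C5 carries a benzene ring with a chlorine on the ring carbon next to the point of attachment. N6 carries no group of its own, and S8 is a bare end atom. The partner `CC(C)(C)[C:7]#[CH:1]` is a terminal alkyne. C7 and C1 share the triple bond; C7 carries the tert-butyl group, and C1 carries a single hydrogen.

Reading across to `CC(C)(C)[c:7]1[s:8][n:6][c:5](-c2ccccc2Cl)[cH:1]1`, C5 is now bonded to C1, and S8 is now bonded to C7. Both C5-C1 and S8-C7 form in the same step. N6 stays between C5 and S8, and the two alkyne carbons stay bonded to each other. The product as drawn, `CC(C)(C)c1cc(-c2ccccc2Cl)ns1`, is a five-membered ring of three carbons, one nitrogen and one sulfur: an isothiazole. The ring takes three of its atoms from the chlorophenyl partner and two from the alkyne. The tert-butyl group ends up on the ring carbon bonded to sulfur, the chlorophenyl group on the ring carbon bonded to nitrogen, and the hydrogen on the carbon between those two. Every atom of both partners ends up in the product, and nothing leaves in this step. How high is the barrier to it?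

Energies are electronic, at B3LYP-D3(BJ)/def2-SVP; the barrier is counted from the complex of the two partners; each number in a solvent rests on single points at the gas-phase geometries and is set against the gas phase; 0.5 kcal/mol or less counts as about the same. The calculation finds a barrier of 15.1 kcal/mol in the gas phase for this step. For acetonitrile, the conductor-like model raises the barrier by 1.4 kcal/mol; SMD raises it by 1.4 kcal/mol. C7 keeps its tert-butyl group and C5 keeps its chlorophenyl group through this step. For toluene, the conductor-like model raises the barrier by 0.7 kcal/mol; SMD raises it by 0.7 kcal/mol. Of the two solvents in the conductor-like model, acetonitrile gives the higher barrier, by 0.7 kcal/mol. By charge is meant the IAO charge. The labelled atoms are C5, N6 and S8 of the chlorophenyl partner and C1 and C7 of the alkyne; C5-C1 and S8-C7 form, and C5-N6 and C1-C7 drop in bond order. Signs aside, the labelled atoms bear about as much charge at the transition state as at the reactant end of the path. In every 100 steps computed alike whose labelled atoms bear about as much charge, signs aside, at the transition state, acetonitrile in the conductor-like model lowers the barrier in 46, raises it in 18 and leaves it about the same in 36: this step belongs to the 18 with the higher barrier; in SMD acetonitrile raises this step's barrier.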